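At the reactant end of the path stands one molecule, `C[O:1][C:6](=O)[NH:3][CH2:9]O`. The carbonyl carbon C6 carries the methoxy oxygen O1 on one side and the nitrogen N3 on the other, and N3 in turn carries the methylene carbon C9 with its hydroxyl group. The products are `C[O:1][CH2:9]O` and `O=[C:6]=[NH:3]`.

Which bonds have to change to get from one to the other? Reading the two sides against each other, C9-N3 breaks, C6-O1 breaks, and C9-O1 forms. The methylene carbon passes from nitrogen to oxygen, and the fragment made of C6, N3 and the carbonyl oxygen is set free. The four reacting atoms O1, C6, N3 and C9 make up a ring of four atoms at the transition state.

Three things are open. How do the three bonds stand at points along the way? Where on the path does the transition state lie? And how high is the barrier?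

Two conventions come ahead of the numbers. For the energies, what follows is electronic energy at B3LYP-D3(BJ)/def2-SVP in the gas phase wherever nothing else is named, with each barrier counted from the minimum at the reactant end of the path. For the bonds, bond orders are Wiberg bond orders in the IAO basis.

What is there to look at in the molecule a quarter of the way through? The distance from C9 to its old partner N3, the distance from C9 to its new partner O1, and the link between O1 and the carbonyl carbon. In the calculation, 25% into the stretch of the path in which the bonds change, the electronic energy at B3LYP-D3(BJ)/def2-SVP in the gas phase stands at 61.8 kcal/mol above the minimum at the reactant end of the path; C9-O1 is 2.44 Å long (bond order 0.02), C9-N3 is 2.12 Å long (0.61), C6-O1 is 1.40 Å long (0.90).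

Do the bonds change one after the other? The computed path settles this for the bond to nitrogen against each of the two bonds to oxygen: along the path C9-N3 changes before C9-O1, and along the path C9-N3 changes before C6-O1. As for the shape of the whole course, along the path the bonds change in one stage.

Where does each bond reach the middle of its own change? For the bond that C9 gives up, C9-N3 is half changed at 34% of the stretch of the path in which the bonds change. For the two bonds at O1, C9-O1 is half changed at 60% of that stretch, and C6-O1 is half changed at 71% of that stretch.

Where does the transition state lie? According to the calculation, the transition state lies at 48% of that stretch.

How high is the top? The saddle point of this four-membered ring of reacting atoms brings an 81.0 kcal/mol barrier in electronic energy above the minimum at the reactant end of the path at B3LYP-D3(BJ)/def2-SVP in the gas phase. A single-point energy on the same geometries yields an 83.2 kcal/mol barrier in electronic energy above the minimum at the reactant end of the path at ωB97M-V/def2-TZVP//B3LYP-D3(BJ)/def2-SVP in the gas phase.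

What remains to look at is the far end of the stretch, where the methylene carbon is to be sought at O1 and the fragment with C6 and N3 stands apart from it. There, 100% into the stretch of the path in which the bonds change, the electronic energy at B3LYP-D3(BJ)/def2-SVP in the gas phase stands at 36.9 kcal/mol above the minimum at the reactant end of the path; C9-O1 is 1.43 Å long (bond order 0.91), C9-N3 is 2.74 Å long (0.01), C6-O1 is 2.22 Å long (0.09).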